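`CCC(=O)[C@:7](CC)([C:2](=[O:8])[O-:4])[N+:6](=O)[O-]`

Start at C7, the busiest carbon in `CCC(=O)[C@:7](CC)([C:2](=[O:8])[O-:4])[N+:6](=O)[O-]>>CCC(=O)[C:7](CC)=[N+:6]([O-])[O-].[C:2](=[O:8])=[O:4]`. C7 carries four groups and no hydrogen: an ethyl group, a ketone carbonyl whose carbon bears a second ethyl group, a nitro group through N6 and a carboxylate through C2. The negative charge of the left side sits on O4 of that carboxylate, and N6 is drawn with a plus charge beside an oxygen with a minus charge.

The step drawn here, read from left to right, is a loss of carbon dioxide from a nitroacetate anion.

Reading across the arrow, C2-C7 breaks. C2 leaves with O4 and O8 as carbon dioxide, and O4-C2 rises to a double bond. C7 is left with three neighbours, and C7-N6 rises to a double bond, which puts two oxygens with minus charges on N6. Both sides carry one net negative charge, and no hydrogen moves anywhere in the drawing.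

From these structures the forecaster pictured one carbon-carbon bond stretching while charge flowed from the carboxylate oxygens into the nitro group. It reasoned that the electron pair left on C7 would spread into the nitro group, and that the ketone could share some of that charge. The forecaster judged that this would help the bond to break. Against that, the carbonyl should not line up perfectly to help, and the anion should have to swing flat. The forecaster reasoned that carbon dioxide and the conjugated anion would outweigh the lost carbon-carbon bond, so it expected the step to release energy.

How high does the saddle point stand? Unless the sentence names something else, read every energy as electronic energy at ωB97M-V/def2-TZVP on geometries from B3LYP-D3(BJ)/ma-def2-SVP (with p functions on hydrogen) in a conductor-like polarizable continuum model of water and every barrier as measured from the reactant at its lowest located minimum; the geometries were optimised in that medium too. The C2-C7 cleavage faces a barrier that comes to 9.2 kcal/mol in electronic energy above the reactant at its lowest located minimum at ωB97M-V/def2-TZVP//B3LYP-D3(BJ)/ma-def2-SVP (with p functions on hydrogen) in a conductor-like polarizable continuum model of water. The blind forecast of 21.0 kcal/mol for the barrier in electronic energy above the reactant at its lowest located minimum at ωB97M-V/def2-TZVP//B3LYP-D3(BJ)/ma-def2-SVP (with p functions on hydrogen) in a conductor-like polarizable continuum model of water turned out 11.8 kcal/mol too high.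

The same saddle point can carry several honest numbers, and the first thing to vary is the method. Level after level on the same structures (the saddle point and the minima on both sides, from B3LYP-D3(BJ)/ma-def2-SVP (with p functions on hydrogen)), the barrier in electronic energy above the reactant at its lowest located minimum in a conductor-like polarizable continuum model of water reads 5.3 kcal/mol at B3LYP-D3(BJ)/ma-def2-SVP (with p functions on hydrogen), 3.9 kcal/mol at B3LYP-D3(BJ)/def2-TZVP, 7.7 kcal/mol at M06-2X/def2-TZVP, 7.9 kcal/mol at ωB97X-D/def2-TZVP and 9.2 kcal/mol at ωB97M-V/def2-TZVP.

Now the surroundings. The barrier, counted from the reactant at its lowest located minimum, rises by 4.3 kcal/mol on the way from the gas phase into a conductor-like polarizable continuum model of dichloromethane, at B3LYP-D3(BJ)/ma-def2-SVP (with p functions on hydrogen), both on the geometries optimised in a conductor-like polarizable continuum model of water, in electronic energy. Beside it, the barrier, counted from the reactant at its lowest located minimum, rises by 4.8 kcal/mol on the way from the gas phase into a conductor-like polarizable continuum model of acetonitrile, at B3LYP-D3(BJ)/ma-def2-SVP (with p functions on hydrogen), both on the geometries optimised in a conductor-like polarizable continuum model of water, in electronic energy. Finally, the barrier, counted from the reactant at its lowest located minimum, rises by 4.9 kcal/mol on the way from the gas phase into a conductor-like polarizable continuum model of water, at B3LYP-D3(BJ)/ma-def2-SVP (with p functions on hydrogen), both on the geometries optimised in a conductor-like polarizable continuum model of water, in electronic energy.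

What remains is where the step leads. The step shows a reaction energy that comes to -1.2 kcal/mol in electronic energy between the minima at the two ends of the path at ωB97M-V/def2-TZVP//B3LYP-D3(BJ)/ma-def2-SVP (with p functions on hydrogen) in a conductor-like polarizable continuum model of water. The calculation also holds a reaction energy that comes to -4.5 kcal/mol in electronic energy between the minima at the two ends of the path at B3LYP-D3(BJ)/ma-def2-SVP (with p functions on hydrogen) in a conductor-like polarizable continuum model of water. The products show a reaction energy that comes to 2.2 kcal/mol in electronic energy between the separate, relaxed molecules of the two sides at ωB97M-V/def2-TZVP//B3LYP-D3(BJ)/ma-def2-SVP (with p functions on hydrogen) in a conductor-like polarizable continuum model of water. The blind forecast of -8.0 kcal/mol for the reaction energy in electronic energy between the separate, relaxed molecules of the two sides at ωB97M-V/def2-TZVP//B3LYP-D3(BJ)/ma-def2-SVP (with p functions on hydrogen) in a conductor-like polarizable continuum model of water turned out 10.2 kcal/mol too low.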